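The reaction as drawn is `CO/[CH:4]=[CH:2]\[CH:5]=[CH2:3].CN(C)C(=O)[C:6]#[CH:1]>>CO[C@H:4]1[CH:2]=[CH:5][CH2:3][C:6](C(=O)N(C)C)=[CH:1]1`. The forecaster thought of the two substituents at first sight of these structures. It reasoned that the methoxy group on C4 should raise the occupied frontier orbital of the diene and should concentrate the largest coefficient on C3. The dimethylamide group on C6 should lower the empty frontier orbital of the alkyne and should put the largest coefficient on C1. The best electronic match would then join C3 to C1, and that pairing would place the two substituents on adjacent ring carbons. The forecaster judged C3-C6 and C4-C1 to be mismatched pairings, and it reasoned that the polarization behind a strongly uneven transition state would be damped. It thought C1 the more electrophilic alkyne carbon, and it expected C4-C1 to be somewhat shorter than C3-C6. The barrier was expected to exceed that of the matched regioisomer, since the favorable orbital pairing would be lost. The amide was thought to be a weaker activating group than an ester or ketone, and the alkyne was thought to be a somewhat reluctant dienophile. It reasoned that the cis placement of the methoxy group would also burden the reactive s-cis conformation. The forecaster pictured a transition state of central character, with the forming bonds still long and the pi systems already distorted toward the product.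

As drawn, from left to right, this step is a Diels-Alder reaction with an alkyne as the dienophile. Turning an acyl group about its bond to the alkyne carbon can give more than one saddle point, and only one of them is given here, so its barrier is not shown to be the lowest; a check of eight reactions of amide, aldehyde, trifluoromethyl ketone and diester alkynes (b3lyp-d3bj with def2-svp, up to five starts each) found two to four, the two lowest about the same in height on six, close on two. Partner A is `[CH2:3]=[CH:5]/[CH:2]=[CH:4]\OC`, which bears C2, C3, C4 and C5, and partner B is `[CH:1]#[C:6]C(=O)N(C)C`, which bears C1 and C6. Partner A is an open chain of four carbons, with the methoxy group on C4 and with C3 as its methylene end. Partner B is a terminal alkyne: C1 carries a hydrogen, and C6 carries the dimethylamide group through its carbonyl carbon. In the drawn product, `CO[C@H:4]1[CH:2]=[CH:5][CH2:3][C:6](C(=O)N(C)C)=[CH:1]1`, C3-C6 and C4-C1 are new bonds and the ring holds six carbons, in the sequence C4, C2, C5, C3, C6, C1. C5-C2 rises to a double bond, C3-C5 and C2-C4 drop to single bonds, and the triple bond C6-C1 is drawn as a double bond in the product.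

What does the saddle point between these two ends look like? The calculation locates one with a single imaginary frequency of 485i cm-1, and along the path the bonds change in one stage. The optimised structure has C3-C6 measuring 2.36 Å at the transition state; the forecast of 2.32 Å for C3-C6 was 0.04 Å too short, which counts as a hit. The same structure has C4-C1 measuring 2.18 Å. The forecast of 2.20 Å for C4-C1 was 0.02 Å too long, which counts as a hit.

The next question is the energy of this geometry. Here the level is B3LYP-D3(BJ)/def2-TZVP//B3LYP-D3(BJ)/def2-SVP in the gas phase, energies are told in electronic energy and a barrier is measured from the separated molecules, save where something else is named. Bending the molecules into place takes a price, and the calculation charges 20.0 kcal/mol of electronic energy to distort partner A into its transition-state shape at B3LYP-D3(BJ)/def2-SVP in the gas phase. Partner B requires 12.9 kcal/mol of electronic energy to distort partner B into its transition-state shape at B3LYP-D3(BJ)/def2-SVP in the gas phase. Against these costs stands an electronic interaction energy of -17.1 kcal/mol between the two distorted partners at the transition state at B3LYP-D3(BJ)/def2-SVP in the gas phase. Between the two ends of the step lies a -54.3 kcal/mol reaction energy at B3LYP-D3(BJ)/def2-TZVP//B3LYP-D3(BJ)/def2-SVP in the gas phase, in electronic energy, between the separate, relaxed molecules of the two sides. How high is the barrier on the way there? The barrier in electronic energy above the separated molecules in the gas phase, always with the saddle point and the minima on both sides as optimised at B3LYP-D3(BJ)/def2-SVP, comes to 15.7 kcal/mol at B3LYP-D3(BJ)/def2-SVP, 25.4 kcal/mol at B3LYP/6-31G(d), 20.0 kcal/mol at M06-2X/6-311+G(d,p), 21.7 kcal/mol at ωB97M-V/def2-TZVP and 19.2 kcal/mol at B3LYP-D3(BJ)/def2-TZVP. The blind forecast of 21.0 kcal/mol for the barrier in electronic energy above the separated molecules at B3LYP-D3(BJ)/def2-TZVP//B3LYP-D3(BJ)/def2-SVP in the gas phase was 1.8 kcal/mol too high, which counts as a hit.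

Then the electrons. Between the frontier orbitals of the two molecules, the gap from the HOMO of partner A to the LUMO of partner B at B3LYP-D3(BJ)/def2-SVP, 4.7 eV, is smaller than the gap from the HOMO of partner B to the LUMO of partner A at B3LYP-D3(BJ)/def2-SVP, 6.3 eV. The charges are IAO charges and the bond orders are of Wiberg's kind, in the IAO basis, at B3LYP-D3(BJ)/def2-SVP. On charge, partner A has given up 0.13 e of charge at the transition state, and partner B has taken up 0.13 e of charge at the transition state. How far have the new bonds come at the saddle point? The computed structure shows a C3-C6 bond order of 0.27 at the transition state and a C4-C1 bond order of 0.34. On average the two forming bonds stand at 31% of their change in bond order. The blind forecast that the transition state would be central does not hold: this is an early transition state.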